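The groups at the reacting atoms can be read directly from the drawing of the reaction, `[CH:8]#[N+:1][NH-:9].C[Si](C)(C)C[C:7]#[CH:5]>>C[Si](C)(C)C[c:7]1[cH:8][n:1][nH:9][cH:5]1`. The step drawn here, read from left to right, is a 1,3-dipolar cycloaddition of a nitrile imine to an alkyne. In the nitrile imine `[CH:8]#[N+:1][NH-:9]`, C8 carries one hydrogen and is triply bonded to N1, which bears the formal positive charge; N1 is singly bonded to N9, which carries one hydrogen and the formal negative charge. In the alkyne `[CH:5]#[C:7]C[Si](C)(C)C`, C5 is the terminal carbon and carries one hydrogen, while C7 carries a methylene group attached to the silicon of a trimethylsilyl group. Two new bonds join the ends of the molecules: C8-C7 forms between the carbon end of the nitrile imine and the internal alkyne carbon, and N9-C5 forms between the nitrogen end and the terminal alkyne carbon. The product `C[Si](C)(C)C[c:7]1[cH:8][n:1][nH:9][cH:5]1` is a five-membered ring of three carbons and two nitrogens, in which C7 bears the trimethylsilylmethyl group, C8, C5 and N9 bear one hydrogen each, and N1 bears none. Barriers from the separated molecules, in electronic energy, in the gas phase, on geometries optimised at B3LYP-D3(BJ)/def2-SVP. +2.0 kcal/mol: by so much this step's barrier moves from B3LYP-D3(BJ)/def2-SVP, 7.9 kcal/mol, to B3LYP-D3(BJ)/def2-TZVP, 9.9 kcal/mol. The class's own record, 112 steps computed alike: a median move of +2.5 kcal/mol, eight of ten from +2.0 kcal/mol to +3.6 kcal/mol: this step lies at the lower edge of that span. The barrier at B3LYP-D3(BJ)/def2-TZVP of a next step computed alike is estimated by its barrier at B3LYP-D3(BJ)/def2-SVP with the class's median added, give or take 1.1 kcal/mol: in the class itself that held for eight of ten or more of the steps. If nothing is added, this step's barrier at B3LYP-D3(BJ)/def2-SVP is 2.0 kcal/mol off the one at B3LYP-D3(BJ)/def2-TZVP; the sum with the median, 10.4 kcal/mol, is 0.5 kcal/mol off, within the allowance. This step belongs to the 112 steps counted.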